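Two methyl groups sit on silicon and a methoxyethyl chain sits on sulfur in the step drawn as `COCC[S@H+:2][Si-:7](C)C>>COCC[S:2][SiH:7](C)C`. The step drawn here, read from left to right, is a shift of a hydrogen from sulfur to silicon in the Lewis adduct of a silylene with a single thiol molecule, the second half of the insertion into the S-H bond, computed in the gas phase. In the reactant, S2 has three partners: H2, Si7 and the chain, two methylene groups ending in a methoxy group. S2 bears a formal positive charge and Si7 a formal negative charge, and the partners of Si7 are S2 and the two methyl carbons. The drawing gives S2 a defined configuration. Between the two structures, the S2-H2 bond breaks and the Si7-H2 bond forms. The product carries no formal charges: S2 has two partners, the chain and Si7, and Si7 has four, S2, the former H2 and the two methyl carbons. A solvent model enters by single points alone, on the geometries optimised in the gas phase; as its zero a barrier has the reactant at its lowest located minimum; barriers are told in electronic energy, at B3LYP-D3(BJ)/def2-SVP. This step's barrier is 12.4 kcal/mol in the gas phase and 15.3 kcal/mol in a conductor-like polarizable continuum model of acetonitrile: a change of +2.9 kcal/mol. Among the steps counted for the class, 141 in all, the shift of the barrier has +3.7 kcal/mol as its median and +2.8 kcal/mol to +4.6 kcal/mol as the span of eight in ten; this step belongs to those counted and lies within that span. Where a further step of this class comes in, the class's rule gives that step's barrier in the conductor-like model of acetonitrile as the one in the gas phase plus 3.7 kcal/mol; the margin on that is 0.9 kcal/mol, the farthest that the span runs from its median; the margin takes up the spread of the shift: how near a continuum model comes to a real solvent is another matter. On the present step 12.4 kcal/mol plus 3.7 kcal/mol comes out at 16.1 kcal/mol, beside 15.3 kcal/mol computed in the conductor-like model of acetonitrile; the gap, 0.8 kcal/mol, lies inside the margin; without the 3.7 kcal/mol of the rule the gap is 2.9 kcal/mol.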